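Two new bonds have to be made in `FC(F)(F)/[CH:6]=[CH:3]/[CH:1]=[CH2:4].FC[CH:8]=[O:9]>>FC[C@@H:8]1[CH2:4][CH:1]=[CH:3][C@H:6](C(F)(F)F)[O:9]1`: C4-C8 and C6-O9. C4 is the methylene end of the diene `[CH2:4]=[CH:1]/[CH:3]=[CH:6]/C(F)(F)F`, and C6, at the other end of that chain, carries the trifluoromethyl group. In `[O:9]=[CH:8]CF`, C8 carries the fluoromethyl group and is doubly bonded to O9. In the same step, C8-O9 drops to a single bond, C4-C1 and C3-C6 each drop to a single bond, and C1-C3 rises to a double bond. The product `FC[C@@H:8]1[CH2:4][CH:1]=[CH:3][C@H:6](C(F)(F)F)[O:9]1` is a six-membered ring of O9, C8, C4, C1, C3 and C6, with its one double bond at C1-C3 and with stereocentres at C6 and C8.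

The step drawn here, read from left to right, is a hetero-Diels-Alder reaction of a diene with a heterodienophile.

The saddle point of this step was optimised at B3LYP-D3(BJ)/def2-SVP in the gas phase, as were the minima on both sides. At that saddle point the reacting atoms form a ring of six atoms, and the structure is endo. Every other level here is a single-point energy on those same structures. What does one barrier amount to for this saddle point? How far does the number differ from level to level, with the structures held fixed? And how far does the reaction energy differ?

Throughout, unless the sentence names something else, read every energy as electronic energy at B3LYP-D3(BJ)/def2-SVP in the gas phase and every barrier as measured from the separated molecules. The shifts come ahead of the barriers themselves, each counted from the level of the geometry. The opening shift removes the dispersion term and changes the basis set: in electronic energy in the gas phase, the change from B3LYP-D3(BJ)/def2-SVP to B3LYP/6-31G(d)//B3LYP-D3(BJ)/def2-SVP raises the barrier, counted from the separated molecules, by 7.2 kcal/mol. The dispersion term on its own is next: at B3LYP-D3(BJ)/def2-SVP, in electronic energy, the D3(BJ) dispersion term lowers the barrier, counted from the separated molecules, by 7.7 kcal/mol. Then the basis set alone changes, with the dispersion term kept: in electronic energy in the gas phase, the change from B3LYP-D3(BJ)/def2-SVP to B3LYP-D3(BJ)/def2-TZVP//B3LYP-D3(BJ)/def2-SVP raises the barrier, counted from the separated molecules, by 5.1 kcal/mol. The closing shift changes functional and basis set at once: in electronic energy in the gas phase, the change from B3LYP-D3(BJ)/def2-SVP to ωB97X-D/def2-TZVP//B3LYP-D3(BJ)/def2-SVP raises the barrier, counted from the separated molecules, by 8.0 kcal/mol.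

Now the barriers, in the same order, with the geometry's own level at the head. The starting value for this saddle point is a 17.9 kcal/mol barrier in electronic energy above the separated molecules at B3LYP-D3(BJ)/def2-SVP in the gas phase. The calculation then gives a 25.1 kcal/mol barrier in electronic energy above the separated molecules at B3LYP/6-31G(d)//B3LYP-D3(BJ)/def2-SVP in the gas phase. Beside it stands a 25.6 kcal/mol barrier in electronic energy above the separated molecules at B3LYP/def2-SVP//B3LYP-D3(BJ)/def2-SVP in the gas phase. Next comes a 23.0 kcal/mol barrier in electronic energy above the separated molecules at B3LYP-D3(BJ)/def2-TZVP//B3LYP-D3(BJ)/def2-SVP in the gas phase. The series closes with a 25.9 kcal/mol barrier in electronic energy above the separated molecules at ωB97X-D/def2-TZVP//B3LYP-D3(BJ)/def2-SVP in the gas phase.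

The reaction energies remain, in that same order. The two sides of the step begin with a reaction energy of -29.5 kcal/mol in electronic energy between the separate, relaxed molecules of the two sides at B3LYP-D3(BJ)/def2-SVP in the gas phase. Then comes a reaction energy of -21.8 kcal/mol in electronic energy between the separate, relaxed molecules of the two sides at B3LYP/6-31G(d)//B3LYP-D3(BJ)/def2-SVP in the gas phase. Beside it stands a reaction energy of -22.1 kcal/mol in electronic energy between the separate, relaxed molecules of the two sides at B3LYP/def2-SVP//B3LYP-D3(BJ)/def2-SVP in the gas phase. Next the calculation has a reaction energy of -19.9 kcal/mol in electronic energy between the separate, relaxed molecules of the two sides at B3LYP-D3(BJ)/def2-TZVP//B3LYP-D3(BJ)/def2-SVP in the gas phase. The series closes with a reaction energy of -26.2 kcal/mol in electronic energy between the separate, relaxed molecules of the two sides at ωB97X-D/def2-TZVP//B3LYP-D3(BJ)/def2-SVP in the gas phase.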